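`CN(C)C(=O)[C@@H:2]1[CH2:3][CH2:8][C:7]1=O>>CN(C)C(=O)[CH:2]=[C:7]=O.[CH2:3]=[CH2:8]`

`O=[C:7]1[CH2:8][CH2:3][C@H:2]1F>>O=[C:7]=[CH:2]F.[CH2:8]=[CH2:3]`

The two reactions shown share their class: either one, taken from left to right as drawn, is a [2+2] cycloreversion of a cyclobutanone to a ketene and an alkene.

The single change between the two structures is the group on C2: a dimethylcarbamoyl group in the dimethylcarbamoyl member, a fluorine atom in the fluoro member. The left-hand side of each reaction holds one molecule, a cyclobutanone, whose four-membered ring consists of carbon atoms alone. In that ring C7 is the carbonyl carbon, bonded to C2 and C8, and C3 links C2 to C8. The right-hand side holds two molecules: a ketene built on C2 and C7, and ethene, made up of C3 and C8. In both reactions the bonds C2-C3 and C8-C7 of the ring are gone on the right-hand side. C2-C7 rises to a double bond, and C3-C8 rises to a double bond. The changed group sits on C2, itself one of the atoms whose bonds change, on both sides of each reaction. On the left-hand side C2 is a ring atom bearing the group and a hydrogen; on the right-hand side it bears the same two as the end carbon of the ketene.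

The reaction energies compared come from the single level B3LYP-D3(BJ)/def2-SVP, for the gas phase; the same structures, optimised at B3LYP-D3(BJ)/def2-SVP, are used for both kinds of energy, and the harmonic frequencies come from that level; which member has the lower, that is the more negative, reaction energy is said only for differences above 1.0 kcal/mol; a reaction energy is, for both members, the difference between the separate, relaxed molecules of the two sides, left-hand side subtracted from right-hand side; each free energy is that of ideal gases at 1 atm and 298.15 K; two product molecules have more free motion than the one reactant had, and only the free energy counts that gain of entropy. For the reaction energy in electronic energy the calculation returns 29.0 kcal/mol for the dimethylcarbamoyl member and 43.5 kcal/mol for the fluoro member; the dimethylcarbamoyl member's reaction energy is the lower of the two, by 14.5 kcal/mol. The dimethylcarbamoyl member has a reaction energy of 12.6 kcal/mol in free energy, the fluoro member one of 27.6 kcal/mol: a difference of 15.0 kcal/mol, and the dimethylcarbamoyl member lies lower. The fluoro member's reaction energy less the dimethylcarbamoyl member's equals the energy of an exchange on paper, in which the fluoro member's reaction runs forwards and the dimethylcarbamoyl member's backwards. The dimethylcarbamoyl member's reaction energy shifts by -16.4 kcal/mol between electronic energy and free energy; the fluoro member's shifts by -15.9 kcal/mol; the difference was +14.5 kcal/mol and becomes +15.0 kcal/mol: a change of 0.5 kcal/mol. Within the class (49 counted pairs from 48 reactions), the median sizes are 16.2 kcal/mol for the shift of a reaction energy and 0.4 kcal/mol for the change of a difference; in eight pairs out of ten the change stays at 0.7 kcal/mol or less; 38 pairs can be ranked in electronic energy, and in free energy the ranking is unchanged in 38, reversed in none and lost, as too close, in none; that count includes this pair. For one more pair from the class, carry the difference in electronic energy over unchanged; eight times out of ten the difference in free energy lies within 0.7 kcal/mol of that; in 38 of the 38 ranked pairs the lower member stays the same; for a single reaction energy the median shift is 16.2 kcal/mol, two times the difference's 0.4 kcal/mol or more; whether the harmonic treatment is right in itself, these counts do not say. This pair's own difference changes by 0.5 kcal/mol between the two settings, within the rule's 0.7 kcal/mol; the dimethylcarbamoyl member stays the lower member, in electronic energy and in free energy.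

How often such an estimate holds was counted on some computed cases of the class; for further cases it may hold less often.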